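Here is what the forecaster could see: the structures, the bonds that change, the level of theory, the medium and the question asked. What it could not see was any number from the calculation. So take the same seat, and look at the step as drawn: `COc1cc[n:9]cc1.[CH3:6][Br:3]>>COc1cc[n+:9]([CH3:6])cc1.[Br-:3]`.

As drawn, from left to right, this step is a Menshutkin-type alkylation of an azine at nitrogen by an alkyl halide.

Partner A is `COc1cc[n:9]cc1`, which bears N9, and partner B is `[CH3:6][Br:3]`, which bears Br3 and C6.

What can you read off these drawings? Partner A has a ring of six atoms, N9 among them, and a methoxy group stands on the ring carbon opposite N9. In partner B, C6 carries three hydrogens and Br3. Two changes are asked for: N9-C6 forms and C6-Br3 breaks. On the right you see a methyl group on a positively charged N9, and Br3 stands alone with a negative charge.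

What would you reason from that alone? The forecaster reasoned that the methoxy group should push electron density onto N9. It argued that this should make N9 a better nucleophile and should lower the barrier. The forecaster judged that C6 should be easy to approach and that Br3 should be a good leaving group. The forecaster guessed a single figure for the barrier above the complex of the two partners. The forecaster reasoned that C6-Br3 should be clearly stretched at the transition state. It expected N9-C6 to be still long there. The forecaster guessed a definite length for each bond. The forecaster pictured the leaving group not yet far gone and the nucleophile still distant. It concluded that the transition state would be central.

Now to the calculation. How high is the climb?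

What follows is free energy (low modes after Grimme, 1 atm) at ωB97M-V/def2-TZVP on geometries from B3LYP-D3(BJ)/ma-def2-SVP (with p functions on hydrogen) in a conductor-like polarizable continuum model of acetonitrile wherever nothing else is named, with each barrier counted from the complex of the two partners; the geometries were optimised in that medium too.

The calculation gives a barrier in free energy (low modes after Grimme, 1 atm) above the complex of the two partners at ωB97M-V/def2-TZVP//B3LYP-D3(BJ)/ma-def2-SVP (with p functions on hydrogen) in a conductor-like polarizable continuum model of acetonitrile that comes to 17.0 kcal/mol. The blind forecast of 21.0 kcal/mol for the barrier in free energy (low modes after Grimme, 1 atm) above the complex of the two partners at ωB97M-V/def2-TZVP//B3LYP-D3(BJ)/ma-def2-SVP (with p functions on hydrogen) in a conductor-like polarizable continuum model of acetonitrile lies 4.0 kcal/mol over the calculated value.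

The complete step comes with a -19.7 kcal/mol reaction energy in free energy (low modes after Grimme, 1 atm) between the minima at the two ends of the path at ωB97M-V/def2-TZVP//B3LYP-D3(BJ)/ma-def2-SVP (with p functions on hydrogen) in a conductor-like polarizable continuum model of acetonitrile. What shape has the path? Along the path the bonds change in one stage.

What about the geometry? For the breaking bond, you begin from a C6-Br3 distance of 1.97 Å at the reactant end of the path. The optimised structure has a C6-Br3 distance of 2.37 Å at the transition state. The forecast of 2.45 Å for C6-Br3 is 0.08 Å longer than the calculated value and counts as a hit.

For the forming bond, the path closes on an N9-C6 distance of 1.48 Å at the product end of the path. The saddle point itself has an N9-C6 distance of 2.18 Å at the transition state. The forecast of 2.15 Å for N9-C6 is 0.03 Å shorter than the calculated value and counts as a hit.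

The same structure shows an angle N9-C6-Br3 of 180° at the transition state.

You need one more convention for what comes next. By bond order is meant the Wiberg bond order in the IAO basis, by charge the IAO charge, at B3LYP-D3(BJ)/ma-def2-SVP (with p functions on hydrogen).

Where does the charge go? Take the halogen: you find a charge of -0.12 e on Br3 at the reactant end of the path, then a charge of -0.56 e on Br3 at the transition state. The nitrogen shows a charge of -0.35 e on N9 at the reactant end of the path, then a charge of -0.21 e on N9 at the transition state. The carbon between them has a charge of -0.41 e on C6 at the reactant end of the path, then a charge of -0.26 e on C6 at the transition state.

And the frontier orbitals? The gap from the HOMO of partner B to the LUMO of partner A at B3LYP-D3(BJ)/ma-def2-SVP (with p functions on hydrogen), 7.0 eV, is larger than the gap from the HOMO of partner A to the LUMO of partner B at B3LYP-D3(BJ)/ma-def2-SVP (with p functions on hydrogen), 6.5 eV. Counted by partner, partner A has given up 0.25 e of charge at the transition state, and partner B has taken up 0.25 e of charge at the transition state.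

How far have the two bonds come? The saddle point has an N9-C6 bond order of 0.31 at the transition state beside a C6-Br3 bond order of 0.58. N9-C6 stands at 32% of its change in bond order, and C6-Br3 stands at 42% of its change in bond order. The two forming and breaking bonds have made 37% of their change in bond order on average.

On the place of the saddle point along the path, the blind forecast that the transition state would be central does not hold: the transition state is early.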